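`C[Si](C)(C)C/[N:2]=[CH:4]/[CH:9]=[C:7](C)[CH3:6]>>C[Si](C)(C)C[NH:2]/[CH:4]=[CH:9]\[C:7](C)=[CH2:6]`

`C[C:7]([CH3:6])=[CH:9]/[CH:4]=[N:2]/C1CC1>>C[C:7](=[CH2:6])/[CH:9]=[CH:4]\[NH:2]C1CC1`

Taken from left to right as drawn, each of the two reactions is a [1,5] sigmatropic shift of hydrogen from a methyl group, cis to the imine carbon and facing the lone pair of nitrogen, to the nitrogen of a 1-azadiene, giving a dienamine.

One group is swapped between the two structures: the substituent on N2, a (trimethylsilyl)methyl group in the (trimethylsilyl)methyl member and a cyclopropyl group in the cyclopropyl member. On the left of each reaction I read an imine nitrogen, N2, joined by its double bond to C4; C4 is tied to C9, C9 is double-bonded to C7, and C7 carries the methyl carbon C6 with H6 on it, plus a second methyl group. On the right stands a dienamine, with the former H6 on N2. The bond changes are the same in both members. H6-N2 forms and H6-C6 breaks. C6-C7 rises to a double bond, leaving C6 as a methylene end. C9-C4 rises to a double bond, while C7-C9 drops to a single bond and C4-N2 drops to a single bond. The changed group sits on N2 on both sides, directly on an atom whose bonds change. In the (trimethylsilyl)methyl member a methylene carbon links N2 to the silicon; in the cyclopropyl member a ring carbon is the atom bonded to N2.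

For both members the reaction energy is taken between the reactant and the product, each at its lowest located minimum, right-hand side less left-hand side; reactants and products keep the structures optimised at B3LYP-D3(BJ)/def2-SVP, at whichever level their energy is computed; only the level changes; the reaction energies stay electronic and in the gas phase; reaction energies are ranked with their signs, the more negative being the lower, and not ranked at 1.0 kcal/mol or less apart.

The (trimethylsilyl)methyl member has a reaction energy of 5.0 kcal/mol at B3LYP-D3(BJ)/def2-SVP, the cyclopropyl member one of 6.0 kcal/mol; the two differ by 1.0 kcal/mol: too close to call.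

At B3LYP-D3(BJ)/def2-TZVP the (trimethylsilyl)methyl member shows a reaction energy of 4.8 kcal/mol, the cyclopropyl member one of 6.5 kcal/mol: a difference of 1.7 kcal/mol, and the (trimethylsilyl)methyl member lies lower.

The difference, the cyclopropyl member's reaction energy less the (trimethylsilyl)methyl member's, is itself a reaction energy: that of a formal exchange, the cyclopropyl member's reaction run forwards and the (trimethylsilyl)methyl member's run backwards.

On going from B3LYP-D3(BJ)/def2-SVP to B3LYP-D3(BJ)/def2-TZVP the reaction energy of the (trimethylsilyl)methyl member shifts by -0.2 kcal/mol, the one of the cyclopropyl member by +0.5 kcal/mol; the difference was +1.0 kcal/mol and becomes +1.7 kcal/mol: a change of 0.7 kcal/mol.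

From 46 reactions of this class 57 pairs were formed and counted: a pair's difference changes by a median of 0.2 kcal/mol, against 0.3 kcal/mol for a reaction energy alone, both as sizes; in eight pairs out of ten the change is 0.8 kcal/mol or less; ranking is possible at B3LYP-D3(BJ)/def2-SVP for 50 pairs: at B3LYP-D3(BJ)/def2-TZVP the ranking comes out the same in 46, opposite in none, too close to call in 4; the pairs counted for the class include this pair.

In the case of one more pair from this class, estimate the difference at B3LYP-D3(BJ)/def2-TZVP by the one at B3LYP-D3(BJ)/def2-SVP; eight times out of ten the two lie within 0.8 kcal/mol; in 46 of the 50 ranked pairs the lower member stays the same; a difference changes by 0.2 kcal/mol in the median, a reaction energy on its own shifts by 0.3 kcal/mol: more, though not twice as much; the 0.8 kcal/mol reflects how the differences scatter, not how accurate either level is.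

In this pair the difference changes by 0.7 kcal/mol, within the rule's 0.8 kcal/mol; no ranking can be given at B3LYP-D3(BJ)/def2-SVP; at B3LYP-D3(BJ)/def2-TZVP the (trimethylsilyl)methyl member is the lower.

How often such an estimate holds was counted on some computed cases of the class; for further cases it may hold less often.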